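The structure to be examined is `CCOC(=O)/[C:8](C#N)=[C:2](\CC(=O)c1ccccc1)[N:6]1[CH2:1][CH2:4][CH2:5][CH2:3][CH2:7]1`. Start at the ethyl ester: its carbonyl carbon is attached to C8, which also carries a cyano group. C8 is joined by a double bond to C2. C2 bears a phenacyl group, a methylene leading to a ketone and a phenyl ring, and it is also bonded to the ring nitrogen N6. From N6 the walk enters the piperidine ring and follows the moving part, C7-C3-C5-C4-C1-N6. What happens here is a piperidine ring leaving its chair. The chain closes through the N6-C7 bond and takes in every ring atom, while the substituents on C2 lie outside it. Both geometries and energies stem from OrbMol v2, a neural network potential.

The forecaster began at N6, judging that it was no ordinary amine centre: its lone pair fed into the alkene between C2 and C8, whose far end held both the cyano and ester groups. That push and pull, the forecaster reasoned, ought to flatten N6 and stiffen the N6-C2 bond, making the ring behave rather like that of an amide-type piperidine. A flatter nitrogen was thought to ease the torsions around N6 and trim the cost of leaving the chair a little. The forecaster then turned to the crowded C2, where C1 and C7 pressed against the phenacyl methylene and the group on C8, and took the chair start to carry some strain already. A twist-boat, it was argued, could splay C1 and C7 differently, recover part of that strain and perhaps improve overlap between the lone pair and the alkene. The bare carbons C3, C4 and C5 were left to pay the usual eclipsing cost near the transition state. The forecast therefore settled on a barrier a little under the usual value for this ring and an end form a little under the usual gap above the chair.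

What does the calculation give for the path? A chair stands at the start and a twist-boat at the end. The total pucker of the ring moves from 0.57 Å through 0.59 Å in the transition state to 0.77 Å. In the chair the sum of the three bond angles at N6 is about 360°, at the saddle point 359°, in the twist-boat about 360°. At the saddle point the tilt about C2-N6, counted from flat, comes to about 20°. Barriers start from the starting minimum, as gas-phase electronic energy. The ring faces a climb of 6.9 kcal/mol to the saddle point. The barrier rests on a single initial conformer. For the barrier the guess stood at 9.5 kcal/mol, 2.6 kcal/mol too high. The second minimum sits 1.8 kcal/mol above the first. For end minus start the guess stood at 4.2 kcal/mol, 2.4 kcal/mol too high. The potential was trained to match ωB97M-V/def2-TZVPD. The saddle point then presents a return barrier of 5.1 kcal/mol. Other ways out of this chair, and the other chair, were not computed.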